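In `C[C:7](C)=[N+:4]=[N-:5]`, two methyl groups sit on C7, which is double-bonded to N4, and the chain of C7, N4 and N5 ends at N5, with a formal positive charge on N4 and a formal negative charge on N5. In `CC1(C)CC(C)(C)[C:2]1=[S:6]`, C2 is double-bonded to S6 and belongs to a four-membered carbon ring; each of its two ring neighbours bears two methyl groups, and the fourth ring member is a methylene group. The product side holds `CC1(C)CC(C)(C)[C:2]12[N:5]=[N:4][C:7](C)(C)[S:6]2`. The step drawn here, read from left to right, is a 1,3-dipolar cycloaddition of a diazo compound to a thiocarbonyl group. Two bonds form: C7-S6 joins the carbon of the diazo compound to the sulfur atom, and N5-C2 joins the end nitrogen atom to the thiocarbonyl carbon. C7-N4 drops to a single bond, and S6-C2 drops to a single bond. As drawn, no pair of atoms bonded on the left is parted on the right. The new five-membered ring runs through C2, N5, N4, C7 and S6, and the formal charges of N4 and N5 are gone on the product side. C2 is shared by this ring and the four-membered carbon ring, and its four neighbours are two ring carbons, N5 and S6. C7 has as its neighbours two methyl groups, N4 and S6. Neither C2 nor C7 carries hydrogen. The geometries come from B3LYP-D3(BJ)/def2-SVP and stay the same at both levels; all energies are electronic energies in the gas phase; a reaction energy is the difference between the separate, relaxed molecules of the two sides. This step's reaction energy is -32.9 kcal/mol at B3LYP-D3(BJ)/def2-SVP and -28.4 kcal/mol at B3LYP-D3(BJ)/def2-TZVP: the reaction energy shifts by +4.5 kcal/mol. Over 71 counted steps of this class, the median shift is +3.5 kcal/mol and eight of ten fall between +2.7 kcal/mol and +4.6 kcal/mol; this step is among those counted and lies inside that span. For a further step in this class, the reaction energy at B3LYP-D3(BJ)/def2-TZVP is estimated as the one at B3LYP-D3(BJ)/def2-SVP plus 3.5 kcal/mol, allowing 1.1 kcal/mol (how far that span reaches from its median); the margin is on the shift between the two levels alone, not on how accurate either level is. Worked on this step, -32.9 kcal/mol plus 3.5 kcal/mol makes -29.4 kcal/mol; the value computed at B3LYP-D3(BJ)/def2-TZVP is -28.4 kcal/mol, 1.0 kcal/mol away, inside the margin. B3LYP-D3(BJ)/def2-TZVP puts this step's reaction energy too high: on the same geometries ωB97M-V/def2-TZVP gives -38.9 kcal/mol.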